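`COC[C:8]1=[CH:6][CH2:1][N:2]=[N:5][C@@H:3]1c1ccccc1`

The bonds that have to be broken are C1-N2 and C3-N5, read from the labelled reaction `COC[C:8]1=[CH:6][CH2:1][N:2]=[N:5][C@@H:3]1c1ccccc1>>COC/[C:8]([CH:6]=[CH2:1])=[CH:3]/c1ccccc1.[N:2]#[N:5]`. As drawn, from left to right, this step is a retro-Diels-Alder loss of dinitrogen from a 3,6-dihydropyridazine to a diene. The reactant is a six-membered ring of four carbon atoms and two nitrogen atoms, in the drawn sequence C1, N2, N5, C3, C8, C6. The two nitrogen atoms are adjacent and joined by a double bond, and each is bound to one ring carbon: N2 to C1 and N5 to C3. C1 is a methylene carbon with two hydrogens. C3 carries one hydrogen and a phenyl group, and it is the one stereocentre drawn in the molecule. C8 carries a methoxymethyl group, and C6 carries one hydrogen; these two carbons share the carbon-carbon double bond of the ring. Among the carbons, C6-C8 drops to a single bond, C1-C6 rises to a double bond, and C8-C3 rises to a double bond. N5-N2 rises to a triple bond, and this pair of atoms departs as dinitrogen. The organic product is an open chain running C1, C6, C8, C3, with a methylene end at C1 and a drawn alkene geometry at C8-C3. As its zero a barrier has the reactant at its lowest located minimum; a solvent model enters by single points alone, on the geometries optimised in the gas phase; all barriers rest on electronic energies from B3LYP-D3(BJ)/def2-SVP. This step's barrier is 11.7 kcal/mol in a conductor-like polarizable continuum model of acetonitrile and 12.3 kcal/mol in the SMD (solvation model based on density) continuum model of acetonitrile, a shift of +0.6 kcal/mol with the change of model. Across the 345 steps counted in this class, a median shift of +0.7 kcal/mol is found, and a span of +0.5 kcal/mol to +0.9 kcal/mol for eight of ten; this step belongs to those counted and lies within that span. If a further step of this class is in question, add 0.7 kcal/mol to its barrier in the conductor-like model of acetonitrile to estimate the one in the SMD model of acetonitrile; the margin on that is 0.2 kcal/mol, the farthest that the span runs from its median; that margin is on the change of model alone. Carried out on this step, the rule gives 11.7 kcal/mol plus 0.7 kcal/mol, that is 12.4 kcal/mol; computed in the SMD model of acetonitrile, the barrier is 12.3 kcal/mol; the gap, 0.1 kcal/mol, lies inside the margin; with nothing added the gap would be 0.6 kcal/mol.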